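The reaction as drawn is `C/[CH:9]=[CH:6]/[CH:7]=[CH:5]/C=O.FC[CH:1]=[O:4]>>C[C@@H:9]1[CH:6]=[CH:7][C@H:5](C=O)[O:4][C@@H:1]1CF`. On the left, a chain of four carbons runs C9, C6, C7, C5. C9 carries a methyl group and C5 carries an aldehyde group. In the second molecule, C1 carries a fluoromethyl group and is doubly bonded to O4.

The step drawn here, read from left to right, is a hetero-Diels-Alder reaction of a diene with a heterodienophile.

C9-C1 and C5-O4 form, and a six-membered ring containing O4 closes. C6-C7 rises to a double bond, while C9-C6, C7-C5 and C1-O4 each drop to a single bond.

The forecaster judged the electronic match poor. The aldehyde group on C5 was expected to pull electron density out of the diene. The forecaster reasoned that the carbonyl partner was electron-poor as well, with further withdrawal from the fluoromethyl group. It reasoned that neither partner was set up to donate strongly and that no catalyst would activate the carbonyl. The forecaster thought the methyl group on C9 would help only modestly. The forecaster concluded that the barrier should reflect this poor match. The forecaster reasoned that the exchange of pi bonds for sigma bonds would run downhill. It thought the gain would fall short of an all-carbon cycloaddition because the carbonyl pi bond was strong and the conjugation of the diene with its aldehyde would be lost.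

What follows is electronic energy at ωB97M-V/def2-TZVP on geometries from B3LYP-D3(BJ)/def2-SVP in the gas phase, with each barrier counted from the separated molecules, wherever nothing else is named. The calculation gives a barrier of 26.8 kcal/mol above the separated molecules, in electronic energy at ωB97M-V/def2-TZVP//B3LYP-D3(BJ)/def2-SVP in the gas phase. On the height of this barrier, the blind forecast of 31.0 kcal/mol for the barrier in electronic energy above the separated molecules at ωB97M-V/def2-TZVP//B3LYP-D3(BJ)/def2-SVP in the gas phase lies 4.2 kcal/mol over the calculated value.

Zero-point energy is the first term to enter, and the saddle point then stands at a barrier of 29.4 kcal/mol above the separated molecules, in electronic energy with zero-point energy at ωB97M-V/def2-TZVP//B3LYP-D3(BJ)/def2-SVP in the gas phase. Next in the series comes a barrier of 28.2 kcal/mol above the separated molecules, in enthalpy at ωB97M-V/def2-TZVP//B3LYP-D3(BJ)/def2-SVP in the gas phase. The free energy of activation is the free-energy difference between the saddle point and the starting state, the quantity that enters the rate constant of transition-state theory. With harmonic vibrations, the saddle point has a barrier of 43.1 kcal/mol above the separated molecules, in free energy (harmonic, 1 atm) at ωB97M-V/def2-TZVP//B3LYP-D3(BJ)/def2-SVP in the gas phase. The treatment of the low modes changes this figure to a barrier of 43.3 kcal/mol above the separated molecules, in free energy (low modes after Grimme, 1 atm) at ωB97M-V/def2-TZVP//B3LYP-D3(BJ)/def2-SVP in the gas phase. A change of standard state brings a barrier of 41.2 kcal/mol above the separated molecules, in free energy (harmonic, 1 M) at ωB97M-V/def2-TZVP//B3LYP-D3(BJ)/def2-SVP in the gas phase, and with the low-mode treatment a barrier of 41.4 kcal/mol above the separated molecules, in free energy (low modes after Grimme, 1 M) at ωB97M-V/def2-TZVP//B3LYP-D3(BJ)/def2-SVP in the gas phase.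

The count can also start from the complex of the two partners, the minimum at the reactant end of the path. From that zero, the saddle point has a barrier of 26.9 kcal/mol above the complex of the two partners, in electronic energy at ωB97M-V/def2-TZVP//B3LYP-D3(BJ)/def2-SVP in the gas phase. The same zero yields a barrier of 32.0 kcal/mol above the complex of the two partners, in free energy (harmonic, 1 M) at ωB97M-V/def2-TZVP//B3LYP-D3(BJ)/def2-SVP in the gas phase. Counted from the complex of the two partners the barrier in electronic energy at B3LYP-D3(BJ)/def2-SVP in the gas phase is 2.7 kcal/mol higher than counted from the separated molecules. Keep basis-set superposition in mind: with a double-zeta basis, partners that sit close use each other's basis functions, so the complex and the saddle point both come out a few kcal/mol too low relative to the separated molecules.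

The step closes with a reaction energy of -19.8 kcal/mol between the minima at the two ends of the path, in electronic energy at ωB97M-V/def2-TZVP//B3LYP-D3(BJ)/def2-SVP in the gas phase. The same path shows a reaction energy of -15.8 kcal/mol between the minima at the two ends of the path, in electronic energy at B3LYP-D3(BJ)/def2-SVP in the gas phase. The two sides show a reaction energy of -23.4 kcal/mol between the separate, relaxed molecules of the two sides, in electronic energy at ωB97M-V/def2-TZVP//B3LYP-D3(BJ)/def2-SVP in the gas phase. The blind forecast of -15.0 kcal/mol for the reaction energy in electronic energy between the separate, relaxed molecules of the two sides at ωB97M-V/def2-TZVP//B3LYP-D3(BJ)/def2-SVP in the gas phase lies 8.4 kcal/mol over the calculated value.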